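`[Rh+:6]<-1<-2<-3<-4(<-[c]5(C)[c]1([c]2(C)[c-]3([c]45C)C)C)([N:2](OC)C(=O)c1nc(-n2nc(c3CCCc23)-c2ccccc2)s[cH:4]1)[O:1]C(=[O:5])C`

Start with the groups next to the metal, where N2 carries a methoxy and belongs to the amide on the thiazole ring: `[Rh+:6]<-1<-2<-3<-4(<-[c]5(C)[c]1([c]2(C)[c-]3([c]45C)C)C)([N:2](OC)C(=O)c1nc(-n2nc(c3CCCc23)-c2ccccc2)s[cH:4]1)[O:1]C(=[O:5])C>>[Rh+:6]<-1<-2<-3<-45(<-[c]6([c-]1(C)[c]4(C)[c]3([c]26C)C)C)([c:4]1c(nc(-n2nc(c3c2CCC3)-c2ccccc2)s1)C([N:2]5OC)=O)<-[O:1]=C([OH:5])C`. In the starting complex Rh6 bears pentamethylcyclopentadienyl and acetate. An arrow shows a ligand atom that lends electrons to the metal, and arrows from neighbouring carbons stand for one side-on hold. O1 is the acetate oxygen on the metal and O5 is its free carbonyl oxygen. C4 is the thiazole carbon beside sulfur, and H4 sits on it. It is not drawn, but at the start C4 is in contact with Rh6. The whole is neutral, as the charges drawn on the metal and on its ring cancel. The drawing shows a metalation of an aromatic carbon by rhodium, with the proton passed to a bound carboxylate. By the drawing, Rh6-C4 and H4-O5 form, and C4-H4 breaks. Opening the carboxylate chelate comes before this step and is not in the barrier. The source of the geometries and energies is the neural network potential OrbMol v2.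

The forecast was made from the drawing, the kind of step and a note on the starting form, with no number in view. The forecaster read O5 as aimed at H4 and pictured a concerted shuttle, in which O5 took the proton as C4 bonded to rhodium while O1 stayed on the metal as the carbonyl donor of the neutral acid. The electron-poor thiazole, with its amide and azole substituents, made H4 fairly acidic, which pointed to early proton loss, and the contact already present between C4 and rhodium left little approach to pay for, though part of that side-on hold had to be given up. Against this, the forecaster weighed the new metal ring fused to the thiazole, which opened the outer angles and strained the bite, leaving C4 less comfortable than in a benzamide. The electron-rich ring on the metal made the acetate a strong base but got in the way a little, and in the gas phase nothing around the complex eased the charge separation at the saddle point. The forecaster therefore settled on a barrier of moderate height, with the bond from rhodium to C4 almost formed at the saddle point, C4-H4 well stretched and the proton about midway to O5.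

Now for the calculation. OrbMol v2 imitates ωB97M-V/def2-TZVPD, and a small network taught at that level on similar steps corrected the electronic energies. Energies come first. The zero is the starting minimum, with gas-phase electronic energy. The corrected figure gives a barrier of 12.9 kcal/mol. One initial conformer underlies the barrier. The guess for the barrier, 15.0 kcal/mol, proved 2.1 kcal/mol too high. The end lies at -0.1 kcal/mol against the start, which counts as level. Zero-point energy is left out of the electronic energies, while a hydrogen moves in this step.

Next comes the geometry, beginning with the new bond to the metal. Rh6-C4 is 2.39 Å in the starting form, 2.18 Å at the top of the barrier and 2.03 Å in the final form. For Rh6-C4 at the transition state the guess stood at 2.20 Å, 0.02 Å too long. The departure of the proton follows. C4-H4 moves from 1.08 Å in the starting form to 1.33 Å at the top of the barrier. The guess for C4-H4 in the transition structure, 1.35 Å, lay 0.02 Å too long. H4-O5 is 1.29 Å at the top of the barrier and 0.99 Å in the final form. At the top of the barrier the angle C4-H4-O5 comes to 173°. The new metal ring runs through Rh6, C4, the thiazole carbon carrying the amide, the amide carbon and N2. At the top of the barrier the angle N2-Rh6-C4 is 79°, in the final form 77°. In the starting form Rh6-N2 is 2.05 Å, at the top of the barrier 2.04 Å, in the final form 2.04 Å. In the final form O1 stays on the metal as the carbonyl oxygen of acetic acid. Rh6-O1 moves from 2.07 Å in the starting form to 2.12 Å at the top of the barrier and to 2.20 Å in the final form. At the top of the barrier the angle O1-Rh6-C4 comes to 95°. Just this one step of the cycle was calculated.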